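`[H]/[N:7]=[C:4](\N)[C:1](=C)[C:2](C)=O`

Both reactants carry an acetyl group on C1, joined through its carbonyl carbon C2: the amino member is `[H]/[N:7]=[C:4](\N)[C:1](=C)[C:2](C)=O` and the hydrogen member is `[H]/[N:7]=[CH:4]/[C:1](=C)[C:2](C)=O`. C1 also bears a methylene end and is bonded to C4, and C4 holds a double bond to the imine nitrogen N7. In both members the acetyl group moves from C1 to N7. C2-N7 forms, C2-C1 breaks, C4-C1 rises to a double bond and C4-N7 drops to a single bond. The reacting atoms C1, C2, N7 and C4 form a ring of four atoms at the transition state.

What separates the two members? Only the group on C4: an amino group in one and a hydrogen in the other. C4 itself forms and breaks no bond. It stands next to N7, where the new bond to C2 forms, and next to C1, where the old bond to C2 breaks.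

What should that group do to the step? The forecaster reasoned that N7 would act as the nucleophile and that the carbonyl would act as the acceptor. It expected positive character to build on the N7-C4 pair at the transition state. The amino group should push electron density through C4 onto N7, and it should ease that positive charge. The hydrogen member would have no such relief. The forecaster judged that some of the donation would be spent in the reactant and that this would trim the advantage without cancelling it. The forecaster expected the amino member to have the lower barrier, and it also guessed the size of the gap.

What follows is electronic energy at ωB97M-V/def2-TZVP on geometries from B3LYP-D3(BJ)/def2-SVP in the gas phase wherever nothing else is named, with each barrier counted from the minimum at the reactant end of the path. As for which member has which barrier, the blind forecast that the amino member would have the lower barrier holds: the barrier in electronic energy above the minimum at the reactant end of the path at ωB97M-V/def2-TZVP//B3LYP-D3(BJ)/def2-SVP in the gas phase for the hydrogen member, 55.7 kcal/mol, is higher than that for the amino member, 48.7 kcal/mol. The blind forecast of 5.0 kcal/mol for the gap by which the amino member would lie below the other, both barriers taken in electronic energy above the minimum at the reactant end of the path at ωB97M-V/def2-TZVP//B3LYP-D3(BJ)/def2-SVP in the gas phase, came out 2.0 kcal/mol too small, which counts as a hit.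

What, then, does the group on C4 do to the barrier? The barrier in electronic energy above the minimum at the reactant end of the path at ωB97M-V/def2-TZVP//B3LYP-D3(BJ)/def2-SVP in the gas phase of the amino member lies 7.0 kcal/mol below that of the hydrogen member.

How do the two transition states compare? The amino group sits on C4, and C4 is bonded to N7. The bond to look at now is the new one at N7. Bond orders are Wiberg bond orders in the IAO basis, at B3LYP-D3(BJ)/def2-SVP. In length, N7-C2 at the transition state of the hydrogen member, 1.60 Å, and C2-N7 at the transition state of the amino member, 1.57 Å, are about the same. As for its progress, the share of its change in bond order that N7-C2 has made at the transition state of the hydrogen member, 63%, and the share of its change in bond order that C2-N7 has made at the transition state of the amino member, 66%, are about the same.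

Then comes C2-C1, the bond that breaks at the carbon on the other side of C4. Its length at the saddle point settles the matter of distance: C2-C1 at the transition state of the hydrogen member, 1.95 Å, is shorter than that bond at the transition state of the amino member, 1.99 Å. Its progress can be read in the same way: the share of its change in bond order that C2-C1 has made at the transition state of the hydrogen member, 52%, and that at the transition state of the amino member, 54%, are about the same.

Where on the path do the two saddle points stand? The transition state is central in both members.

Where does each step end? The two products are `C=[C:1]=[C:4](N)[NH:7][C:2](C)=O` and `C=[C:1]=[CH:4][NH:7][C:2](C)=O`, with the acetyl group now on N7. For these two minima, the reaction energy in electronic energy between the minima at the two ends of the path at ωB97M-V/def2-TZVP//B3LYP-D3(BJ)/def2-SVP in the gas phase for the amino member, 13.8 kcal/mol, is higher than that for the hydrogen member, 6.1 kcal/mol.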